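Let's put the step on the board, `COC(=O)[N:2]=[N+:5]=[N-:8].C[C:1](C=O)=[CH2:9]>>COC(=O)[N:2]1[N:5]=[N:8][C@:1](C)(C=O)[CH2:9]1`, and start with the bonds we have to make: N2-C9 forms and N8-C1 forms. No bond breaks outright, but N2-N5 drops to a single bond and C9-C1 drops to a single bond. The step drawn here, read from left to right, is a 1,3-dipolar cycloaddition of an azide to an alkene.

Now we read the partners. N2 carries the methoxycarbonyl group, N5 bears a formal positive charge and N8 a formal negative one. C1 carries a methyl group and a formyl group, and C9 is a methylene end. The new bonds join N2 to C9 and N8 to C1, so a ring of five atoms closes in the product, with C1 as a stereocentre.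

We have one saddle point for this step, optimised with the minima on both sides at B3LYP-D3(BJ)/def2-SVP in the gas phase. There the reacting atoms form a ring of five atoms. Every other level we discuss is a single point on those geometries. So we have two questions for the board. How high is this saddle point at each level? And how far from the geometry's own level does each of the others stand?

First, our convention: unless the sentence names something else, read every energy as electronic energy at B3LYP-D3(BJ)/def2-SVP in the gas phase and every barrier as measured from the separated molecules. The geometry's own level comes first, and the calculation gives a 14.0 kcal/mol barrier at B3LYP-D3(BJ)/def2-SVP in the gas phase, in electronic energy, above the separated molecules. Next on the board we write a 20.0 kcal/mol barrier at B3LYP/6-31G(d)//B3LYP-D3(BJ)/def2-SVP in the gas phase, in electronic energy, above the separated molecules. The third line carries an 18.4 kcal/mol barrier at PBE0-D3(BJ)/def2-TZVP//B3LYP-D3(BJ)/def2-SVP in the gas phase, in electronic energy, above the separated molecules. On the fourth line we have a 21.6 kcal/mol barrier at ωB97M-V/def2-TZVP//B3LYP-D3(BJ)/def2-SVP in the gas phase, in electronic energy, above the separated molecules.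

Now we turn to the product end of the step, with the levels in the same order. We begin with a -24.6 kcal/mol reaction energy at B3LYP-D3(BJ)/def2-SVP in the gas phase, in electronic energy, between the separate, relaxed molecules of the two sides. The second entry is a -19.8 kcal/mol reaction energy at B3LYP/6-31G(d)//B3LYP-D3(BJ)/def2-SVP in the gas phase, in electronic energy, between the separate, relaxed molecules of the two sides. For the third entry we write a -27.0 kcal/mol reaction energy at PBE0-D3(BJ)/def2-TZVP//B3LYP-D3(BJ)/def2-SVP in the gas phase, in electronic energy, between the separate, relaxed molecules of the two sides. The fourth entry is a -27.0 kcal/mol reaction energy at ωB97M-V/def2-TZVP//B3LYP-D3(BJ)/def2-SVP in the gas phase, in electronic energy, between the separate, relaxed molecules of the two sides.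

Back to the saddle point, and to our second question, taking the three other levels one at a time. For the first of them, set against B3LYP-D3(BJ)/def2-SVP, B3LYP/6-31G(d)//B3LYP-D3(BJ)/def2-SVP raises the barrier, counted from the separated molecules, by 6.0 kcal/mol; both barriers are in electronic energy in the gas phase. Moving along the board, set against B3LYP-D3(BJ)/def2-SVP, PBE0-D3(BJ)/def2-TZVP//B3LYP-D3(BJ)/def2-SVP raises the barrier, counted from the separated molecules, by 4.4 kcal/mol; both barriers are in electronic energy in the gas phase. And for the third, set against B3LYP-D3(BJ)/def2-SVP, ωB97M-V/def2-TZVP//B3LYP-D3(BJ)/def2-SVP raises the barrier, counted from the separated molecules, by 7.6 kcal/mol; both barriers are in electronic energy in the gas phase.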